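`CC(=O)/[CH:1]=[N+:2](/C)[O-:3].COC(=O)CC[C:9]#[CH:4]>>COC(=O)CC[C:9]1=[CH:4][O:3][N:2](C)[C@@H:1]1C(C)=O`

`CC(=O)/[CH:1]=[N+:2](/C)[O-:3].COC(=O)OC[C:9]#[CH:4]>>COC(=O)OC[C:9]1=[CH:4][O:3][N:2](C)[C@@H:1]1C(C)=O`

As drawn, from left to right, either reaction is a 1,3-dipolar cycloaddition of a nitrone to an alkyne.

The (methoxycarbonyl)methyl member and the methoxycarbonyloxy member share one nitrone and the same set of reacting atoms. In this nitrone, C1 bears an acetyl group and a hydrogen and is double-bonded to N2; N2 bears a methyl group, a formal positive charge and O3, which holds a formal negative charge. Each alkyne is terminal: C4 bears a hydrogen, and C9 bears a methylene carbon. In both members two bonds form, C1-C9 and O3-C4, and no bond breaks as drawn. The C1-N2 bond drops to a single bond, and the C9-C4 triple bond becomes a double bond. N2 and O3 carry no formal charge in the products. The one changed group stands on the methylene carbon attached to C9. In the (methoxycarbonyl)methyl member, that carbon carries a (methoxycarbonyl)methyl group, bonded through its own methylene carbon and ending in the ester group. In the methoxycarbonyloxy member, it carries a methoxycarbonyloxy group, bonded through oxygen. The changed group thus sits next to C9, an atom that gains a bond, and stands on no reacting atom itself. Each product has a five-membered ring of C1, N2, O3, C4 and C9, with the acetyl group on C1, the methyl group on N2, and the substituted methylene carbon on C9.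

Either member's barrier starts from the separated molecules; both levels use one set of geometries, optimised at B3LYP-D3(BJ)/def2-SVP; the kind of energy and the medium stay the same throughout: electronic energy, in the gas phase; no lower barrier is named where the two lie within 1.0 kcal/mol. The (methoxycarbonyl)methyl member's barrier stands at 16.5 kcal/mol and the methoxycarbonyloxy member's at 14.4 kcal/mol at B3LYP/def2-SVP; between the two lies a gap of 2.1 kcal/mol, the methoxycarbonyloxy member being the lower. The (methoxycarbonyl)methyl member comes to a barrier of 4.8 kcal/mol at B3LYP-D3(BJ)/def2-SVP, the methoxycarbonyloxy member to one of 4.6 kcal/mol, a gap of 0.2 kcal/mol: too close to call. Going from B3LYP/def2-SVP to B3LYP-D3(BJ)/def2-SVP, the barrier of the (methoxycarbonyl)methyl member moves by -11.7 kcal/mol, that of the methoxycarbonyloxy member by -9.8 kcal/mol; with its sign, as the methoxycarbonyloxy member's barrier less the (methoxycarbonyl)methyl member's, the gap reads -2.1 kcal/mol and then -0.2 kcal/mol: a move of 1.9 kcal/mol. Over 438 counted pairs, made of 420 reactions of this class, the sizes of the moves have these medians: 7.5 kcal/mol for a barrier, 0.6 kcal/mol for a gap; for eight of ten gaps the move is 1.2 kcal/mol or less; of the 279 pairs whose gap is called at B3LYP/def2-SVP, the order at B3LYP-D3(BJ)/def2-SVP is the same in 239, the reverse in 2 and too close to call in 38; the class's count takes in this pair too. As for a further pair of this class, the gap at B3LYP-D3(BJ)/def2-SVP is usually found within 1.2 kcal/mol of the gap at B3LYP/def2-SVP; a single barrier is another matter: its median move, 7.5 kcal/mol, is at least twice the gap's, 0.6 kcal/mol; these numbers leave aside how near either level comes to the truth. With 1.9 kcal/mol, the move of this pair's gap lies beyond the allowance of 1.2 kcal/mol; the order of the two is called at B3LYP/def2-SVP and too close to call at B3LYP-D3(BJ)/def2-SVP.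

How often such an estimate holds was counted on some computed cases of the class; for further cases it may hold less often.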